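What is actually on the page before any number is let in? The step as drawn is `Clc1ccccc1[N:9]=[N+:7]=[N-:2].FC(F)C[C:6]#[CH:8]>>FC(F)C[c:6]1[n:9](-c2ccccc2Cl)[n:7][n:2][cH:8]1`. On the azide, N9 carries an aryl ring with a chlorine on the ring carbon next to the one bonded to N9; N7 stands between N9 and N2, and N2 ends the chain. On the alkyne, C8 carries a hydrogen, and C6 carries a methylene group whose neighbour bears two fluorines. The step drawn here, read from left to right, is a 1,3-dipolar cycloaddition of an azide to an alkyne. Which bonds have to form? The product answers that: N9-C6 and N2-C8, and these two close a five-membered ring of N9, N7, N2, C8 and C6. In that ring the aryl group on N9 and the methylene group on C6 stand on neighbouring atoms, and C8 keeps its hydrogen.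

None of that says how high the saddle point lies, or how much the answer depends on the level used. What has to be known, then? One thing is where the geometries come from: the saddle point and the minima on both sides were optimised at B3LYP-D3(BJ)/def2-SVP, and each other level named here is a single point on those geometries. Another is what the energies mean. What follows is electronic energy at B3LYP-D3(BJ)/def2-SVP in the gas phase, with each barrier counted from the separated molecules, wherever nothing else is named.

So how high is the barrier at the geometry's own level? The calculation finds a 12.5 kcal/mol barrier in electronic energy above the separated molecules at B3LYP-D3(BJ)/def2-SVP in the gas phase. And the reaction as a whole, from the separate molecules to the ring? It comes to a reaction energy of -72.9 kcal/mol in electronic energy between the separate, relaxed molecules of the two sides at B3LYP-D3(BJ)/def2-SVP in the gas phase.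

How much of those numbers belongs to the level? Each level has to be asked in turn. B3LYP-D3(BJ)/6-31G(d) pairs the functional of the geometry's own level with a different basis set. For the saddle point it returns a 10.4 kcal/mol barrier in electronic energy above the separated molecules at B3LYP-D3(BJ)/6-31G(d)//B3LYP-D3(BJ)/def2-SVP in the gas phase. For the whole reaction there stands a reaction energy of -74.9 kcal/mol in electronic energy between the separate, relaxed molecules of the two sides at B3LYP-D3(BJ)/6-31G(d)//B3LYP-D3(BJ)/def2-SVP in the gas phase. What is the shift in the barrier? In electronic energy in the gas phase, the change from B3LYP-D3(BJ)/def2-SVP to B3LYP-D3(BJ)/6-31G(d)//B3LYP-D3(BJ)/def2-SVP lowers the barrier, counted from the separated molecules, by 2.1 kcal/mol.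

Now a different functional on the basis set of the geometry's own level: what does PBE0-D3(BJ)/def2-SVP say? The saddle point comes with a 12.4 kcal/mol barrier in electronic energy above the separated molecules at PBE0-D3(BJ)/def2-SVP//B3LYP-D3(BJ)/def2-SVP in the gas phase. The reaction carries a reaction energy of -81.4 kcal/mol in electronic energy between the separate, relaxed molecules of the two sides at PBE0-D3(BJ)/def2-SVP//B3LYP-D3(BJ)/def2-SVP in the gas phase. And the shift? In electronic energy in the gas phase, the change from B3LYP-D3(BJ)/def2-SVP to PBE0-D3(BJ)/def2-SVP//B3LYP-D3(BJ)/def2-SVP moves the barrier, counted from the separated molecules, by 0.1 kcal/mol: the two values count as about the same.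

The remaining level, ωB97X-D/6-311+G(d,p), differs in functional and basis set alike. Its saddle point has a 17.1 kcal/mol barrier in electronic energy above the separated molecules at ωB97X-D/6-311+G(d,p)//B3LYP-D3(BJ)/def2-SVP in the gas phase. Its account of the whole reaction is a reaction energy of -75.3 kcal/mol in electronic energy between the separate, relaxed molecules of the two sides at ωB97X-D/6-311+G(d,p)//B3LYP-D3(BJ)/def2-SVP in the gas phase. What is the shift this time? In electronic energy in the gas phase, the change from B3LYP-D3(BJ)/def2-SVP to ωB97X-D/6-311+G(d,p)//B3LYP-D3(BJ)/def2-SVP raises the barrier, counted from the separated molecules, by 4.6 kcal/mol.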